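Which bonds have to be made and broken in `[N-:3]=[N+:9]=[O:5].CO[C:4]1=[CH:8]CCCC1>>CO[C@:4]12CCCC[C@H:8]1[N:3]=[N:9][O:5]2`, what stands at the reacting atoms, and what barrier does the step have in two kinds of calculation?

As drawn, from left to right, this step is a 1,3-dipolar cycloaddition of nitrous oxide to an alkene.

O5-C4 and N3-C8 are the two bonds to be made. No bond is lost altogether: C4-C8 drops to a single bond, O5-N9 drops to a single bond, and N3-N9 is drawn as a double bond on both sides of the arrow.

Nitrous oxide is drawn as a chain of three atoms: N3 at one end with a formal negative charge, N9 in the middle with a formal positive charge, and O5 at the other end with no formal charge. Double bonds join N3 to N9 and N9 to O5. The alkene is a six-membered carbocycle with its double bond between C4 and C8. C4 carries a methoxy group and no hydrogen, and its remaining neighbour is a ring methylene. C8 carries one hydrogen, and its remaining neighbour is also a ring methylene. The rest of the ring consists of four methylene groups in all, and none of their bonds changes. As drawn, O5 joins the carbon that bears the methoxy group, and N3 joins the carbon that bears the hydrogen. At the saddle point the reacting atoms form a ring of five atoms.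

In the product a new ring runs through C4, O5, N9, N3 and C8 and shares C4-C8 with the carbocycle. C4 now bears the methoxy group, O5, C8 and a ring methylene, and C8 bears its hydrogen, N3, C4 and a ring methylene. Both carbons are drawn as stereocentres, and the formal charges on N3 and N9 are gone.

Electronic energies in the gas phase, barriers from the separated molecules; both levels on geometries from B3LYP-D3(BJ)/def2-SVP. At B3LYP/def2-SVP this step's barrier is 29.1 kcal/mol, at B3LYP-D3(BJ)/def2-SVP 22.9 kcal/mol: a move by -6.2 kcal/mol. The 75 steps of its class computed alike show -5.7 kcal/mol in the median for that change, eight of ten between -6.5 kcal/mol and -4.7 kcal/mol: this step lies inside that span. A next step of this class computed alike: its barrier at B3LYP/def2-SVP plus the class's median, give or take 1.0 kcal/mol, is what to expect at B3LYP-D3(BJ)/def2-SVP: it held in eight of ten or more of these steps. For this step the sum is 23.4 kcal/mol and the barrier at B3LYP-D3(BJ)/def2-SVP 22.9 kcal/mol: 0.5 kcal/mol apart, within the allowance.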